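The one bond that has to be made in `CC(C)/[N:9]=[C:1](\C)[N-:8][N+:3]#[C:6]c1cccc(F)c1>>CC(C)[n:9]1[c:1](C)[n:8][n:3][c:6]1-c1cccc(F)c1` is C6-N9, and the drawing shows no bond that has to be broken outright. C6 carries the fluorinated aryl ring and is triply bonded to N3, while N9 carries the isopropyl group and is doubly bonded to C1. The chain between them holds a positive formal charge on N3 and a negative one on N8. In the drawn product, C6-N3 drops to a double bond, C1-N9 drops to a single bond and N8-C1 rises to a double bond. The step drawn here, read from left to right, is a ring closure of an N-imidoyl nitrile imine to a 4H-1,2,4-triazole. The product is a five-membered ring with a methyl group, an isopropyl group and the aryl ring on it, and it has no formal charges.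

How high is the saddle point on the way to this ring? From which starting point is that height counted, and how does the number move with the level and the medium?

The setting, unless another is named: electronic energy, ωB97M-V/def2-TZVP//B3LYP-D3(BJ)/def2-SVP, the gas phase, with a barrier measured from the reactant at its lowest located minimum. On this convention, the closure has a barrier that comes to 3.6 kcal/mol in electronic energy above the reactant at its lowest located minimum at ωB97M-V/def2-TZVP//B3LYP-D3(BJ)/def2-SVP in the gas phase. The reactant is one molecule, and the path has a reactant end of its own, which offers a second zero. That second count yields a barrier that comes to 3.6 kcal/mol in electronic energy above the minimum at the reactant end of the path at ωB97M-V/def2-TZVP//B3LYP-D3(BJ)/def2-SVP in the gas phase.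

The next question concerns the energy method, with the geometries left as they are. The barrier in electronic energy above the reactant at its lowest located minimum in the gas phase, always with the saddle point and the minima on both sides as optimised at B3LYP-D3(BJ)/def2-SVP, comes to 4.1 kcal/mol at B3LYP-D3(BJ)/def2-SVP, 5.3 kcal/mol at M06-2X/6-311+G(d,p), 5.9 kcal/mol at M06-2X/def2-TZVP, 4.3 kcal/mol at ωB97X-D/def2-SVP and 3.6 kcal/mol at ωB97M-V/def2-TZVP. Each comparison now starts from the level of the geometries. In the first, from B3LYP-D3(BJ)/def2-SVP to M06-2X/6-311+G(d,p)//B3LYP-D3(BJ)/def2-SVP the barrier, counted from the reactant at its lowest located minimum, rises by 1.2 kcal/mol; both barriers are in electronic energy in the gas phase. In the second, from B3LYP-D3(BJ)/def2-SVP to M06-2X/def2-TZVP//B3LYP-D3(BJ)/def2-SVP the barrier, counted from the reactant at its lowest located minimum, rises by 1.8 kcal/mol; both barriers are in electronic energy in the gas phase. In the third, from B3LYP-D3(BJ)/def2-SVP to ωB97X-D/def2-SVP//B3LYP-D3(BJ)/def2-SVP the barrier, counted from the reactant at its lowest located minimum, moves by 0.2 kcal/mol: the two values count as about the same; both barriers are in electronic energy in the gas phase.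

The medium comes last. For the first solvent, at B3LYP-D3(BJ)/def2-SVP, in electronic energy, a conductor-like polarizable continuum model of acetonitrile in place of the gas phase moves the barrier, counted from the reactant at its lowest located minimum, by 0.2 kcal/mol: the two values count as about the same, and at B3LYP-D3(BJ)/def2-SVP, in electronic energy, the SMD (solvation model based on density) continuum model of acetonitrile in place of the gas phase moves the barrier, counted from the reactant at its lowest located minimum, by 0.5 kcal/mol: the two values count as about the same. For the second solvent, at B3LYP-D3(BJ)/def2-SVP, in electronic energy, a conductor-like polarizable continuum model of toluene in place of the gas phase moves the barrier, counted from the reactant at its lowest located minimum, by 0.1 kcal/mol: the two values count as about the same, and at B3LYP-D3(BJ)/def2-SVP, in electronic energy, the SMD (solvation model based on density) continuum model of toluene in place of the gas phase moves the barrier, counted from the reactant at its lowest located minimum, by 0.6 kcal/mol: the two values count as about the same.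

The path ends at the closed ring. The closure has a reaction energy of -60.3 kcal/mol in electronic energy between the minima at the two ends of the path at ωB97M-V/def2-TZVP//B3LYP-D3(BJ)/def2-SVP in the gas phase. The same path has a reaction energy of -52.0 kcal/mol in electronic energy between the minima at the two ends of the path at B3LYP-D3(BJ)/def2-SVP in the gas phase.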